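`N#C[C:3]#[N+:4][O-:7].O=C1CCC[CH:6]=[C:5]1F`

Bonds to keep straight for this step: C3-C5 forms and O7-C6 forms. That is all the making there is, and as drawn nothing breaks outright. C3-N4 drops to a double bond from the triple bond of the starting material, and C5-C6 drops to a single bond. The labelled reaction, for later reference, is `N#C[C:3]#[N+:4][O-:7].O=C1CCC[CH:6]=[C:5]1F>>N#C[C:3]1=[N:4][O:7][C@H:6]2CCCC(=O)[C@@:5]12F`.

Who brings what: `N#C[C:3]#[N+:4][O-:7]` carries C3, N4 and O7 in a row, with a cyano group on C3, a formal plus on N4 and a formal minus on O7. `O=C1CCC[CH:6]=[C:5]1F` is a six-membered ring ketone; C5 bears the fluorine and sits next to the carbonyl carbon, C6 bears a hydrogen. In the product `N#C[C:3]1=[N:4][O:7][C@H:6]2CCCC(=O)[C@@:5]12F` a new five-membered ring is fused to the six-membered one along C5-C6, and C5 now holds the fluorine, the carbonyl carbon, C3 and C6. At the saddle point the reacting atoms C3, N4, O7, C6 and C5 form a ring of five atoms.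

The saddle point and the minima on both sides were optimised at B3LYP-D3(BJ)/def2-SVP; every other level below is a single point on those structures.

Questions for myself. How high is the barrier at the level of the geometries? What does each of the other levels make of the same saddle point? How large is each shift against the starting level, and which way does it go?

Convention, said once: unless something else is named, an energy here is an electronic energy at B3LYP-D3(BJ)/def2-SVP in the gas phase, and a barrier is counted from the separated molecules.

Barriers now, all six levels in a row: keeping the structures of the saddle point and of the minima on both sides as B3LYP-D3(BJ)/def2-SVP gave them, the barrier in electronic energy above the separated molecules in the gas phase is 11.4 kcal/mol at B3LYP-D3(BJ)/def2-SVP, 19.6 kcal/mol at B3LYP/def2-SVP, 13.5 kcal/mol at B3LYP-D3(BJ)/def2-TZVP, 18.3 kcal/mol at M06-2X/def2-TZVP, 11.9 kcal/mol at PBE0-D3(BJ)/def2-SVP and 15.2 kcal/mol at ωB97X-D/def2-SVP.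

Reaction energies get their own paragraph. The calculation gives a reaction energy in electronic energy between the separate, relaxed molecules of the two sides at B3LYP-D3(BJ)/def2-SVP in the gas phase that comes to -35.2 kcal/mol. Leaving out the D3 term, I get a reaction energy in electronic energy between the separate, relaxed molecules of the two sides at B3LYP/def2-SVP//B3LYP-D3(BJ)/def2-SVP in the gas phase that comes to -27.7 kcal/mol. With the triple-zeta basis there is a reaction energy in electronic energy between the separate, relaxed molecules of the two sides at B3LYP-D3(BJ)/def2-TZVP//B3LYP-D3(BJ)/def2-SVP in the gas phase that comes to -31.7 kcal/mol. Next in the row comes a reaction energy in electronic energy between the separate, relaxed molecules of the two sides at M06-2X/def2-TZVP//B3LYP-D3(BJ)/def2-SVP in the gas phase that comes to -41.0 kcal/mol. Then there is a reaction energy in electronic energy between the separate, relaxed molecules of the two sides at PBE0-D3(BJ)/def2-SVP//B3LYP-D3(BJ)/def2-SVP in the gas phase that comes to -41.7 kcal/mol. The remaining entry is a reaction energy in electronic energy between the separate, relaxed molecules of the two sides at ωB97X-D/def2-SVP//B3LYP-D3(BJ)/def2-SVP in the gas phase that comes to -43.3 kcal/mol.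

Now the shifts of the barrier, same order of levels. Going from B3LYP-D3(BJ)/def2-SVP to B3LYP/def2-SVP//B3LYP-D3(BJ)/def2-SVP, in electronic energy in the gas phase, raises the barrier, counted from the separated molecules, by 8.2 kcal/mol. Going from B3LYP-D3(BJ)/def2-SVP to B3LYP-D3(BJ)/def2-TZVP//B3LYP-D3(BJ)/def2-SVP, in electronic energy in the gas phase, raises the barrier, counted from the separated molecules, by 2.1 kcal/mol. Going from B3LYP-D3(BJ)/def2-SVP to M06-2X/def2-TZVP//B3LYP-D3(BJ)/def2-SVP, in electronic energy in the gas phase, raises the barrier, counted from the separated molecules, by 6.9 kcal/mol. Going from B3LYP-D3(BJ)/def2-SVP to PBE0-D3(BJ)/def2-SVP//B3LYP-D3(BJ)/def2-SVP, in electronic energy in the gas phase, moves the barrier, counted from the separated molecules, by 0.5 kcal/mol, which counts as about the same. Going from B3LYP-D3(BJ)/def2-SVP to ωB97X-D/def2-SVP//B3LYP-D3(BJ)/def2-SVP, in electronic energy in the gas phase, raises the barrier, counted from the separated molecules, by 3.8 kcal/mol.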